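Let us start with what the forecaster could see, and what not. It could see the two drawn structures, the list of bonds that change, and the question. It could see no number from the calculation. You are in the same position for the next few minutes, and you can look at the structures with me.

The reactant is `C=[C:1]=[CH:7][C:9](C)(C)[CH:8]=O`. C1 is the middle carbon of the allene, C7 is the allene carbon next to it, and C7 is joined to C9. C9 carries two methyl groups and the formyl carbon C8. The product is `C=[C:1]1[C@@H:7]([CH:8]=O)[C:9]1(C)C`. What has happened? C9-C1 forms. In the product C1, C7 and C9 are joined all round as a three-membered ring. C8-C7 forms and C9-C8 breaks. The formyl group stood on C9 in the reactant and stands on C7 in the product. The methylene end of the allene stays outside the ring.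

How did the forecaster go from there to its guesses? The forecaster pictured the formyl carbon bridging its old and its new partner while the ring bond closes. It reasoned that a small ring has to be made and a carbon-carbon single bond given up in the same step. It expected no special help from the arrangement of the reacting atoms, so the climb should lie above that of ordinary pericyclic reactions. The forecaster thought that the two methyl groups would press the two arms on the quaternary carbon toward each other and ease the closure. For the geometry, it expected the new ring bond and the departing bond to be both partly developed and alike in length. The forecaster concluded that the saddle point would be balanced between the two ends, and that its position would be central.

Now the calculation, one thing after the other. Geometry comes before energy here. In the optimised saddle point the reacting atoms C1, C7, C8 and C9 form a ring of four atoms. Where does the ring bond stand? The structure shows C9-C1 at 1.76 Å at the transition state, against C9-C1 at 1.46 Å at the product end of the path. On this distance, the blind forecast of 2.05 Å for C9-C1 at the transition state is 0.29 Å longer than the calculated value.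

And the bond that the formyl group has to give up? You find C9-C8 at 1.53 Å at the reactant end of the path and then C9-C8 at 1.56 Å at the transition state. The forecast of 2.10 Å for C9-C8 is 0.54 Å longer than the calculated value. The third distance completes the ring of reacting atoms: C8-C7 at the transition state, 2.06 Å, is longer than C9-C8, 1.56 Å.

Lengths are one way of asking how far a bond has come; bond orders are another. A word on terms: by bond order is meant the Wiberg bond order in the IAO basis, by charge the IAO charge, at B3LYP-D3(BJ)/def2-SVP. For the ring bond, C9-C1 has made 58% of its change in bond order at the transition state. For the formyl group's new attachment, C8-C7 has made 25% of its change in bond order, and for its old one, C9-C8 has made 8% of its change in bond order. The allene bond inside the new ring has also responded, with a bond order of 1.47 for C7-C1. What about the sequence along the whole path? Along the path C9-C1 changes before C8-C7, and along the path C9-C8 lags behind C8-C7. Does that divide the path into parts? In the calculation, the path runs in one stage. The measure of evenness comes out as a synchronicity of 0.56 at the transition state.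

You can now ask where on the way from reactant to product this saddle point lies. On average the three forming and breaking bonds stand at 31% of their change in bond order at the transition state. As to the position, the blind forecast that the transition state would be central does not hold: this is an early transition state.

Only the energies are left. The convention is said once: what follows is electronic energy at ωB97M-V/def2-TZVP on geometries from B3LYP-D3(BJ)/def2-SVP in the gas phase wherever nothing else is named, with each barrier counted from the minimum at the reactant end of the path. Between the two ends, the computed profile has a reaction energy of 2.4 kcal/mol in electronic energy between the minima at the two ends of the path at ωB97M-V/def2-TZVP//B3LYP-D3(BJ)/def2-SVP in the gas phase. How high is the climb? The saddle point stands for a barrier in electronic energy above the minimum at the reactant end of the path at ωB97M-V/def2-TZVP//B3LYP-D3(BJ)/def2-SVP in the gas phase that comes to 67.7 kcal/mol. On that height, the blind forecast of 39.0 kcal/mol for the barrier in electronic energy above the minimum at the reactant end of the path at ωB97M-V/def2-TZVP//B3LYP-D3(BJ)/def2-SVP in the gas phase lies 28.7 kcal/mol under the calculated value.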